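The starting material `C[c:4]1[cH:6][c:9](=O)[c:8]1=O` is a ring of four carbons. C4 carries a methyl group, C6 carries a hydrogen, and C8 and C9 each carry a carbonyl oxygen. The two carbonyl carbons are direct neighbours, so the ring holds a diketone on one side and the drawn double bond C4-C6 on the other. The product `C[C:4]([CH:6]=[C:9]=O)=[C:8]=O` is an open chain with the same four carbons in it, now with C8 and C9 at its two ends, each still bearing its oxygen.

Reading one drawing against the other gives the list of changes. C8-C9 breaks, and that is the only bond that is lost. C8-C4 rises to a double bond, C4-C6 drops to a single bond, and C9-C6 rises to a double bond. Nothing new forms between atoms that were apart. Each carbonyl carbon ends up doubly bonded on both sides, to its oxygen and to its carbon neighbour, so the chain carries a ketene unit at each end, with the methyl group still on C4. At the transition state the reacting atoms form a ring of four atoms, the same C4, C6, C9 and C8.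

That leaves the things a drawing cannot tell. How long is C8-C9 at the points along the way, and what does the stretching cost? Where on the path does the transition state lie? Does the ring open in a single go, or is there a stop on the way? How high is the barrier?

Two conventions are needed for this. For the bonding, the charges are IAO charges and the bond orders are of Wiberg's kind, in the IAO basis. For the energies, what follows is electronic energy at B3LYP-D3(BJ)/def2-SVP in the gas phase wherever nothing else is named, with each barrier counted from the minimum at the reactant end of the path.

The place to look is the bond between the two carbonyl carbons, starting at the reactant end of the path. There, 6% into the stretch of the path in which the bonds change, the electronic energy at B3LYP-D3(BJ)/def2-SVP in the gas phase stands at 8.8 kcal/mol above the minimum at the reactant end of the path; C8-C9 is 1.66 Å long (bond order 0.79).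

On the course of the ring opening, the path runs in one stage. As for C8-C9 itself, C8-C9 is half changed at 53% of the stretch of the path in which the bonds change. The next thing to find is the top of the path, and the transition state comes at 61% of that stretch. Judged by how far the bond changes have come, the transition state is late.

What is left of the link between C8 and C9 at the product end, where the chain is open? In the calculation, 97% into the stretch of the path in which the bonds change, the electronic energy at B3LYP-D3(BJ)/def2-SVP in the gas phase stands at 17.5 kcal/mol above the minimum at the reactant end of the path; C8-C9 is 2.44 Å long (bond order 0.07).

Now the height of the top. The computed path has a barrier in electronic energy above the minimum at the reactant end of the path at B3LYP-D3(BJ)/def2-SVP in the gas phase that comes to 31.5 kcal/mol. A single-point energy on the same geometries gives a barrier in electronic energy above the minimum at the reactant end of the path at ωB97M-V/def2-TZVP//B3LYP-D3(BJ)/def2-SVP in the gas phase that comes to 35.3 kcal/mol.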